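In `c1cc(C2OCCO2)c[c:5]([N+:1]#[C-:9])c1>>c1cc(C2OCCO2)c[c:5]([C:9]#[N:1])c1` the bond C5-C9 forms and the bond C5-N1 breaks. The step drawn here, read from left to right, is a rearrangement of an isocyanide to a nitrile. Read off the drawn structures, N1 and C9 are joined to each other on both sides, and the ring carbon C5 holds N1 on the left and C9 on the right. The ring of five atoms with its two oxygens is drawn the same on both sides, and none of its bonds stands among those that change.

A careful reader asks what has to be known before anyone says how high this step is. From which point is the barrier counted? Which kind of energy is meant? And when the kind is changed, how far does the number move, and in which direction? Each question needs an agreed footing. The level is ωB97M-V/def2-TZVP//B3LYP-D3(BJ)/def2-SVP in the gas phase and the energies are given in electronic energy, unless something else is named; a barrier is counted from the minimum at the reactant end of the path.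

How high, then, is the saddle point on that footing? The calculation places it at a 37.2 kcal/mol barrier in electronic energy above the minimum at the reactant end of the path at ωB97M-V/def2-TZVP//B3LYP-D3(BJ)/def2-SVP in the gas phase.

Is a bare electronic energy the right quantity to quote for a molecule that vibrates at both ends of the path? Zero-point energy is the next thing to check. With that term the step has a 35.5 kcal/mol barrier in electronic energy with zero-point energy above the minimum at the reactant end of the path at ωB97M-V/def2-TZVP//B3LYP-D3(BJ)/def2-SVP in the gas phase. Seen as a shift, going from electronic energy to electronic energy with zero-point energy at B3LYP-D3(BJ)/def2-SVP in the gas phase lowers the barrier, counted from the minimum at the reactant end of the path, by 1.7 kcal/mol.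

What about enthalpy, the next kind along the way? Here the step comes out at a 35.4 kcal/mol barrier in enthalpy above the minimum at the reactant end of the path at ωB97M-V/def2-TZVP//B3LYP-D3(BJ)/def2-SVP in the gas phase. As a shift, going from electronic energy to enthalpy at B3LYP-D3(BJ)/def2-SVP in the gas phase lowers the barrier, counted from the minimum at the reactant end of the path, by 1.8 kcal/mol.

The free energy of activation is the free energy of the transition state minus that of the reactant, at a stated temperature and standard state. What does the same saddle point look like in that quantity? The harmonic treatment yields a 35.9 kcal/mol barrier in free energy (harmonic, 1 atm) above the minimum at the reactant end of the path at ωB97M-V/def2-TZVP//B3LYP-D3(BJ)/def2-SVP in the gas phase. Going from electronic energy to free energy (harmonic, 1 atm) at B3LYP-D3(BJ)/def2-SVP in the gas phase lowers the barrier, counted from the minimum at the reactant end of the path, by 1.3 kcal/mol.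

The harmonic treatment of low modes is itself a choice, and a sceptic wants to see the other one. Treating the low modes after Grimme gives a 35.8 kcal/mol barrier in free energy (low modes after Grimme, 1 atm) above the minimum at the reactant end of the path at ωB97M-V/def2-TZVP//B3LYP-D3(BJ)/def2-SVP in the gas phase. Going from electronic energy to free energy (low modes after Grimme, 1 atm) at B3LYP-D3(BJ)/def2-SVP in the gas phase lowers the barrier, counted from the minimum at the reactant end of the path, by 1.4 kcal/mol.

What, finally, does the standard state do to the figure? The harmonic free energy, taken at the other standard state, comes to a 35.9 kcal/mol barrier in free energy (harmonic, 1 M) above the minimum at the reactant end of the path at ωB97M-V/def2-TZVP//B3LYP-D3(BJ)/def2-SVP in the gas phase. With both choices made at once, the step has a 35.8 kcal/mol barrier in free energy (low modes after Grimme, 1 M) above the minimum at the reactant end of the path at ωB97M-V/def2-TZVP//B3LYP-D3(BJ)/def2-SVP in the gas phase.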